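`C/[C:4]([CH2:1][CH3:8])=[NH+:6]/[CH-:3]C`

Student: How high is the barrier when the methyl group C8 changes its place from C1 to C3 in this ylide, and what does the saddle point look like?

Let me begin with somebody who had to answer your question blind. That forecaster saw the two drawn structures, the list of bonds that change, the method and the medium. It saw no energy, no distance and no bond order.

The reactant is `C/[C:4]([CH2:1][CH3:8])=[NH+:6]/[CH-:3]C`. In it N6 bears a formal positive charge and C3 a formal negative one. N6 is drawn with a double bond to C4, and C4 carries the ethyl group made of C1 and C8. The product is `C[C:4](=[CH2:1])[NH:6][CH:3](C)[CH3:8]`, a single neutral molecule. Between the two pictures C8-C1 breaks and C3-C8 forms. The drawn C4-C1 bond rises to a double bond, and the drawn C4-N6 bond drops to a single bond. The reacting atoms C1, C4, N6, C3 and C8 make a ring of five at the transition state.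

Now the reasoning of the blind forecast. The forecaster reasoned that a methyl group has no lone pair and no pi system to support a bridging position. It thought that the migrating carbon would need two long partial bonds at once, and that this should make the step costly. The forecaster argued that the carbanionic centre and the iminium unit would help the transfer. It expected both formal charges to vanish, so that the step should release much energy. The forecaster inferred that such a release would pull the transition state toward the reactant side. On that reasoning the breaking bond was expected to be only a little stretched, while the forming bond was expected to be still long. The forecaster concluded that the barrier would be high but within reach.

Next comes what the calculation gives, geometry before energy. The saddle point shows C8-C1 at 2.21 Å and C3-C8 at 2.42 Å at the transition state. To judge the bonds by something other than distance we need a convention: the charges are IAO charges and the bond orders are of Wiberg's kind, in the IAO basis, at B3LYP-D3(BJ)/def2-SVP on the data set's geometries. At the migrating methyl group the calculation gives a C8-C1 bond order of 0.49 at the transition state and a C3-C8 bond order of 0.41. On how much each has changed: C8-C1 has made 52% of its change in bond order, and C3-C8 has made 40% of its change in bond order. For the pair as a whole, on average the two forming and breaking bonds stand at 46% of their change in bond order. The backbone of the ring takes part as well, with a C4-C1 bond order of 1.44 and a C3-N6 bond order of 1.27. As for the charges, the calculation puts -0.48 e on C8, -0.30 e on C1 and -0.09 e on C3.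

For the energies a word on convention is due: energies are given in electronic energy at B3LYP-D3/TZVP in the gas phase, unless something else is named, and a barrier is counted from the reactant as the data set optimised it on its own. Bond orders and charges are ours, at B3LYP-D3(BJ)/def2-SVP on the geometries of the RGD1 data set; the energies are that set's own, at B3LYP-D3/TZVP; the set assigned the saddle point to this reaction with a trained classifier, and it reports no path followed from it at a DFT level. The data set lists this step in the opposite direction: the side told here as the reactant is the one that it lists as the product, and the barrier told here is counted from the data set's own energies of the saddle point and of that side.

For the migration of C8 the calculation gives a 43.7 kcal/mol barrier in electronic energy at B3LYP-D3/TZVP in the gas phase (above the reactant as the data set optimised it on its own). The two sides are separated by a -33.2 kcal/mol reaction energy in electronic energy at B3LYP-D3/TZVP in the gas phase (between the molecules of the two sides, each as the data set optimised it on its own). For the way back the calculation gives a reverse barrier in electronic energy at B3LYP-D3/TZVP in the gas phase (above the product as the data set optimised it on its own) that comes to 76.9 kcal/mol.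

What remains is to go through the forecast item by item. On the height of the climb: the blind forecast of 40.0 kcal/mol for the barrier in electronic energy at B3LYP-D3/TZVP in the gas phase (above the reactant as the data set optimised it on its own) lies 3.7 kcal/mol under the calculated value. On the place of the saddle point between the two sides: the blind forecast that the transition state would be early does not hold: the saddle point is central. On the bond that breaks: the blind forecast of 2.05 Å for C8-C1 at the transition state is 0.16 Å shorter than the calculated value. On the bond that forms: the forecast of 2.30 Å for C3-C8 is 0.12 Å shorter than the calculated value and counts as a hit.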